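Which bonds have to be made and broken in `N#Cc1cccc([C@@H:5]2[CH:9]=[CH:6][CH2:7][O:3][S@@:4]2=O)c1>>N#Cc1cccc(/[CH:5]=[CH:9]/[CH:6]=[CH2:7])c1.O=[S:4]=[O:3]`, and what becomes of C5-S4 and C7-O3?

As drawn, from left to right, this step is a retro-hetero-Diels-Alder loss of sulfur dioxide from a sultine to a diene.

What does the reactant look like? The sultine `N#Cc1cccc([C@@H:5]2[CH:9]=[CH:6][CH2:7][O:3][S@@:4]2=O)c1` has a six-membered ring, and read round in order its atoms are C5, C9, C6, C7, O3 and S4. C5 is bonded to S4 and C9 and carries one hydrogen and a phenyl ring with a cyano group in the meta position. C9 and C6 share the ring double bond and carry one hydrogen each. C7 is a methylene carbon between C6 and O3. S4 stands between O3 and C5 and carries a second oxygen by a double bond. C5 and S4 are both stereocentres as drawn.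

Which bonds are lost? C5-S4 breaks and C7-O3 breaks, which opens the ring at two places. No bond forms between atoms that were apart in the reactant.

What happens to the ring bonds that remain? C5-C9 rises to a double bond, and C6-C7 rises to a double bond. C9-C6 drops to a single bond. O3-S4 rises to a double bond.

What is new in the products? The diene `[CH2:7]=[CH:6]/[CH:9]=[CH:5]/c1cccc(C#N)c1` is an open chain in which C5 bears the aryl ring and one hydrogen on a trans double bond, and C7 is a terminal methylene. In `O=[S:4]=[O:3]`, a molecule of its own, S4 bears O3 and the second oxygen.

The two barriers are taken from the reactant at its lowest located minimum; one level serves throughout, B3LYP-D3(BJ)/def2-SVP, for geometries and harmonic frequencies too; free energies are for an ideal gas at 1 atm, 298.15 K; in this class one molecule passes through the saddle point.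

A Gibbs free energy of activation adds to the electronic barrier the changes in zero-point energy, thermal enthalpy and, times minus the temperature, entropy.

For this step the calculation gives 18.5 kcal/mol in electronic energy and 16.2 kcal/mol in free energy: its correction is -2.3 kcal/mol.

Taken alone the entropy term amounts to -0.7 kcal/mol; with one molecule, translation is kept and rotation nearly so, and what changes is vibration.

Counted over 324 of the class's steps, the correction has a median of -1.9 kcal/mol; the middle four fifths reach from -2.3 kcal/mol to -1.2 kcal/mol; the step told here lies at the lower end of that range.

With 1.9 kcal/mol taken off, the electronic barrier met the barrier in free energy within 0.7 kcal/mol in at least four of five counted steps; the same serves for a further step of the class.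

Here: 16.6 kcal/mol with the median correction, 16.2 kcal/mol by the calculation: 0.4 kcal/mol apart, inside the margin.

How often such an estimate holds was counted on some computed cases of the class; for further cases it may hold less often.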